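`N#[C:2][O:8]N[CH:1]=[O:9]`

What happens to the barrier of this step when the calculation changes, and what should I allow for on a next step of its class?

Start with what sits at the reacting atoms. C1 is the carbon of a formyl group: it bears one hydrogen, has a double bond to O9, and is joined to a nitrogen that bears one hydrogen. O8 stands on that same nitrogen and carries a cyano group, whose carbon is C2. The reaction as drawn is `N#[C:2][O:8]N[CH:1]=[O:9]>>N#[C:2][O:9][CH:1]1N[O:8]1`. Two carbon-oxygen bonds form, a carbon-oxygen bond breaks and a carbon-oxygen double bond becomes a single bond: this pattern the step shares with the other members of its class, steps that start from one molecule, all from two public data sets, all recomputed alike. The sorting looks at the changing bonds and at which of them share an atom, at nothing beyond in the molecule; the members hold up to 10 non-hydrogen atoms.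

The reactant is an open chain, running from the cyano group through O8 and the nitrogen to the formyl group. In this step O8-C2 breaks and C2-O9 forms, which moves the cyano group from O8 onto O9. C1-O8 forms, and C1-O9 drops to a single bond. At the saddle point C1, O8, C2 and O9 form a ring of four atoms. What is new in the product, `N#[C:2][O:9][CH:1]1N[O:8]1`, is a three-membered ring of C1, the nitrogen and O8. C1 now bears its hydrogen and O9, O9 bears the cyano group, and O8 is bonded to C1 and the nitrogen.

Gas phase, electronic energies, barriers from the minimum at the reactant end of the path; the geometries come from B3LYP-D3(BJ)/def2-SVP. The barrier of this step: 86.8 kcal/mol at B3LYP/def2-SVP; 86.6 kcal/mol at B3LYP-D3(BJ)/def2-SVP; the move, -0.2 kcal/mol. Its class, 72 steps computed alike, has a median of -0.2 kcal/mol for that change, with eight of ten from -0.8 kcal/mol to +0.4 kcal/mol: this step lies inside that span. A small median move, -0.2 kcal/mol: the allowance is what to mind; the barrier at B3LYP-D3(BJ)/def2-SVP of a next step computed alike is estimated by its barrier at B3LYP/def2-SVP with the class's median added, give or take 0.6 kcal/mol: the sum lay that near in eight of ten or more of the steps counted. This step's own barriers, 86.8 kcal/mol at B3LYP/def2-SVP and 86.6 kcal/mol at B3LYP-D3(BJ)/def2-SVP, differ by 0.2 kcal/mol; once the median is added the distance is 0.0 kcal/mol (the sum: 86.6 kcal/mol): within the allowance. This step is one of the 72 steps counted.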